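In `C[C:1]1=[C:4](C(F)(F)F)[C@H:3]2[O:5][C:7](=O)[C@:8]1(F)[CH:2]=[CH:11]2>>O=[C:7]=[O:5].C[c:1]1[c:8](F)[cH:2][cH:11][cH:3][c:4]1C(F)(F)F` two bonds have to break, C8-C7 and C3-O5, and none is drawn as forming. These two bonds tie a bridge to the carbon ring: C7 is joined to C8, O5 is joined to C3, and C7 also carries a carbonyl oxygen. With both broken, the bridge leaves as carbon dioxide. The six carbons C1, C8, C2, C11, C3 and C4 remain as one ring, with the methyl group on C1, fluorine on C8 and the trifluoromethyl group on C4.

The step drawn here, read from left to right, is a retro-Diels-Alder loss of carbon dioxide from the bicyclic adduct of a 2-pyrone and an alkyne.

How high is the saddle point of this step? Which kind of energy does that height belong to, and where does the count start?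

The bare electronic energy comes first. What follows is electronic energy at ωB97M-V/def2-TZVP on geometries from B3LYP-D3(BJ)/def2-SVP in the gas phase wherever nothing else is named, with each barrier counted from the reactant at its lowest located minimum. The calculation gives the step a barrier in electronic energy above the reactant at its lowest located minimum at ωB97M-V/def2-TZVP//B3LYP-D3(BJ)/def2-SVP in the gas phase that comes to 18.4 kcal/mol.

What becomes of that height once the vibrations of the molecule enter? The saddle point then stands at a barrier in electronic energy with zero-point energy above the reactant at its lowest located minimum at ωB97M-V/def2-TZVP//B3LYP-D3(BJ)/def2-SVP in the gas phase that comes to 16.7 kcal/mol. Going from electronic energy to electronic energy with zero-point energy at B3LYP-D3(BJ)/def2-SVP in the gas phase lowers the barrier, counted from the reactant at its lowest located minimum, by 1.7 kcal/mol.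

The next kind of energy needs a word of definition. The enthalpy of activation is the heat content of the saddle point minus that of the reactant, with the vibrational and thermal terms counted in both. For this step the calculation finds a barrier in enthalpy above the reactant at its lowest located minimum at ωB97M-V/def2-TZVP//B3LYP-D3(BJ)/def2-SVP in the gas phase that comes to 16.8 kcal/mol.

And the free energy? Here the step has a barrier in free energy (harmonic, 1 atm) above the reactant at its lowest located minimum at ωB97M-V/def2-TZVP//B3LYP-D3(BJ)/def2-SVP in the gas phase that comes to 16.5 kcal/mol. Going from electronic energy to free energy (harmonic, 1 atm) at B3LYP-D3(BJ)/def2-SVP in the gas phase lowers the barrier, counted from the reactant at its lowest located minimum, by 1.9 kcal/mol.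

Two choices inside the free energy are still open: how the low modes are treated, and which standard state applies. The first choice brings a barrier in free energy (low modes after Grimme, 1 atm) above the reactant at its lowest located minimum at ωB97M-V/def2-TZVP//B3LYP-D3(BJ)/def2-SVP in the gas phase that comes to 16.5 kcal/mol. The second brings a barrier in free energy (harmonic, 1 M) above the reactant at its lowest located minimum at ωB97M-V/def2-TZVP//B3LYP-D3(BJ)/def2-SVP in the gas phase that comes to 16.5 kcal/mol. Both choices made at once bring a barrier in free energy (low modes after Grimme, 1 M) above the reactant at its lowest located minimum at ωB97M-V/def2-TZVP//B3LYP-D3(BJ)/def2-SVP in the gas phase that comes to 16.5 kcal/mol.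

Where else can the count start? One molecule enters this step, and the path has a minimum of its own at its reactant end. That starting point carries a barrier in electronic energy above the minimum at the reactant end of the path at ωB97M-V/def2-TZVP//B3LYP-D3(BJ)/def2-SVP in the gas phase that comes to 18.4 kcal/mol.

Where does the step lead?

The step shows a reaction energy of -55.1 kcal/mol in electronic energy between the minima at the two ends of the path at B3LYP-D3(BJ)/def2-SVP in the gas phase.

The step has a reaction energy of -49.3 kcal/mol in electronic energy between the minima at the two ends of the path at ωB97M-V/def2-TZVP//B3LYP-D3(BJ)/def2-SVP in the gas phase.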